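The reactant `C#C[C@@H:5](C)[O:1][CH:6]=[O:2]` is a formate ester. Its alkoxy carbon C5 bears one hydrogen, H5, a methyl group and an ethynyl group, and it is bonded to the ester oxygen O1. O1 in turn is bonded to the formyl carbon C6, which carries the hydrogen H6 and the doubly bonded oxygen O2. Two hydrogen shifts can be drawn from this one structure.

In channel 2, written `C#C[C@@H](C)O[CH:6]=[O:2]>>C#C[C@@H](C)[O+]=[C-:6][OH:2]`, only the formyl group takes part. C6-H6 breaks and O2-H6 forms, and the product `C#C[C@@H](C)[O+]=[C-:6][OH:2]` is a single molecule with a hydroxy group on C6, drawn with a positive formal charge on the ester oxygen and a negative one on C6. The reacting atoms C6, H6 and O2 make a ring of three atoms at the transition state.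

In channel 1, written `C#C[C@@H:5](C)[O:1][CH:6]=O>>C#C[C:5](C)=[O:1].O=[CH2:6]`, C5-H5 breaks, C6-H5 forms, O1-C6 breaks, and C5-O1 rises to a double bond. The product side holds the ketone `C#C[C:5](C)=[O:1]` and `[CH2:6]=O`, optimised as one structure. The reacting atoms C5, H5, C6 and O1 make a ring of four atoms at the transition state.

The forecaster reasoned that C5 would be turning into a ketone carbon supported by its methyl and ethynyl groups. It reasoned that the formyl carbon should take up a hydride-like hydrogen readily. The forecaster thought that two closed-shell products would keep the energy demand of channel 1 moderate. For channel 2 the forecaster pictured a carbene-type carbon in the product, and it thought that the two oxygen atoms would help such a carbon only in part. The forecaster argued that a shift of hydrogen from a carbonyl carbon to its own oxygen should be intrinsically among the most demanding rearrangements. The forecaster expected that channel 1 would have the lower barrier, and it guessed a definite size for the gap.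

On the energies, what follows is electronic energy at ωB97X-D3/def2-TZVP in the gas phase wherever nothing else is named, with each barrier counted from the reactant as the data set optimised it. The energies at ωB97X-D3/def2-TZVP are those of the data set of Grambow, Pattanaik and Green; the set checked for each saddle point that the motion of the imaginary mode fits the bonds that change and reports no path followed down from any of them; bond orders, charges and any energy named at B3LYP-D3(BJ)/def2-SVP are ours, on the data set's geometries. As to the two barriers, the blind forecast that channel 1 would have the lower barrier holds: the barrier in electronic energy at ωB97X-D3/def2-TZVP in the gas phase (above the reactant as the data set optimised it) on channel 2, 80.6 kcal/mol, is higher than that on channel 1, 75.6 kcal/mol. For the size of the difference, the blind forecast of 8.0 kcal/mol for the gap by which channel 1 would lie below the other, both barriers taken in electronic energy at ωB97X-D3/def2-TZVP in the gas phase (above the reactant as the data set optimised it), came out 3.0 kcal/mol too large.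

The geometry of each saddle point comes next. The optimised transition state of the formyl shift has O2-H6 at 1.21 Å and C6-H6 at 1.24 Å at the transition state of channel 2. The four-atom ring shows C6-H5 at 1.31 Å and C5-H5 at 1.44 Å and O1-C6 at 1.78 Å at the transition state of channel 1. For what follows on bond orders, the bond orders are of Wiberg's kind, in the IAO basis, at B3LYP-D3(BJ)/def2-SVP on the data set's geometries. In the formyl shift, on average the two forming and breaking bonds stand at 37% of their change in bond order at the transition state of channel 2, and the transition state of channel 2 is early. In the fragmentation, on average the three forming and breaking bonds stand at 60% of their change in bond order at the transition state of channel 1, and the transition state of channel 1 is central. On how evenly the bonds of each ring change, the synchronicity at the transition state of channel 1, 0.95, and that at the transition state of channel 2, 0.90, are about the same.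

The product sides are set side by side as well: the reaction energy in electronic energy at ωB97X-D3/def2-TZVP in the gas phase (between the two sides as the data set optimised them) on channel 2, 45.6 kcal/mol, is higher than that on channel 1, 25.6 kcal/mol.

In the calculation, the barrier in electronic energy at ωB97X-D3/def2-TZVP in the gas phase (above the reactant as the data set optimised it) of channel 2 lies 5.0 kcal/mol above that of channel 1. No winner is named among these channels: the data set holds further channels from this reactant that are not told here.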